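The forecaster saw the structures, the bonds that change, the level and the medium. It saw no energy, no length and no charge from the calculation. As a synthetic chemist I would start from the same place, with the drawn step: `CCOC(=O)C[C:8](C)([CH3:5])[S@:2](C)=[O:6]>>CCOC(=O)C[C:8](C)=[CH2:5].C[S:2][OH:6]`

The step drawn here, read from left to right, is a sulfoxide syn elimination.

Take the left side first. C8 is bonded to S2, to the methyl carbon C5, to a second methyl group and to a methylene arm that leads to the ethyl ester. S2 carries O6 and a methyl group of its own, and H5 is one of the hydrogens on C5. Now read across the arrow. C8-S2 breaks, H5-C5 breaks and H5-O6 forms. C5-C8 rises to a double bond, S2-O6 drops to a single bond, and the sulfur leaves with O6 and H5 attached.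

That is everything the drawing offers, and the forecaster reasoned from it toward a barrier. The forecaster reasoned that the tertiary centre at C8 would make C8-S2 relatively weak. It expected the disubstituted alkene to stabilise the product side and to lower the barrier. The forecaster judged the hydrogen on C5 the least activated kind and expected no help from conjugation. The ester group should exert only a mild inductive pull from its place one carbon away from C8. The forecaster concluded that the barrier should be somewhat reduced by the tertiary centre. It guessed a single figure for that barrier.

The geometry came next in its reasoning. The forecaster pictured H5 sitting between C5 and O6. It expected H5 to stand slightly nearer to O6 than to C5, with H5-C5 stretched. The forecaster reasoned that the step would be close to thermoneutral or somewhat uphill, with the bond changes balanced. It concluded that the transition state should be central.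

A chemist reading the result wants three things in turn: how high the climb is, how long the changing bonds are at the top, and what the top looks like. The height comes first.

What follows is electronic energy at ωB97M-V/def2-TZVP on geometries from B3LYP-D3(BJ)/def2-SVP in the gas phase, with each barrier counted from the minimum at the reactant end of the path, wherever nothing else is named. The calculation arrives at a barrier that comes to 34.6 kcal/mol in electronic energy above the minimum at the reactant end of the path at ωB97M-V/def2-TZVP//B3LYP-D3(BJ)/def2-SVP in the gas phase. The blind forecast of 28.0 kcal/mol for the barrier in electronic energy above the minimum at the reactant end of the path at ωB97M-V/def2-TZVP//B3LYP-D3(BJ)/def2-SVP in the gas phase was 6.6 kcal/mol too low. The step as a whole comes with an 11.8 kcal/mol reaction energy in electronic energy between the minima at the two ends of the path at ωB97M-V/def2-TZVP//B3LYP-D3(BJ)/def2-SVP in the gas phase.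

Next, the hydrogen in transit. H5 starts on C5, with H5-C5 measuring 1.10 Å at the reactant end of the path. The optimised structure of the transition state has H5-C5 measuring 1.32 Å at the transition state. The forecast of 1.35 Å for H5-C5 was 0.03 Å too long, which counts as a hit. The oxygen side of the same hydrogen comes with H5-O6 measuring 1.29 Å. The forecast of 1.30 Å for H5-O6 was 0.01 Å too long, which counts as a hit. The product end of the path then has H5-O6 measuring 0.98 Å at the product end of the path.

The bond to sulfur is the remaining one to look at. It begins with C8-S2 measuring 1.91 Å at the reactant end of the path, and the transition state has C8-S2 measuring 2.51 Å at the transition state.

Lengths alone leave the electrons out of the story. The bond orders are of Wiberg's kind, in the IAO basis and the charges are IAO charges, at B3LYP-D3(BJ)/def2-SVP. At the transition state the computed structure has H5-C5 with a bond order of 0.49 at the transition state and H5-O6 with a bond order of 0.40. Alongside these stand C8-S2 with a bond order of 0.35 and C5-C8 with a bond order of 1.34.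

Charges come next, atom by atom. On the sulfur the calculation sets a charge of 1.01 e on S2 at the reactant end of the path beside a charge of 0.59 e on S2 at the transition state. On the oxygen the pair is a charge of -0.87 e on O6 at the reactant end of the path and a charge of -0.70 e on O6 at the transition state. For the travelling hydrogen the pair is a charge of 0.15 e on H5 at the reactant end of the path and a charge of 0.23 e on H5 at the transition state.

Around C5-C8 the optimised structure has an angle H5-C5-C8-S2 of 5° at the transition state.

What remains is how the bond changes run along the path. Along the path the bonds change in one stage, and along the path H5-C5 and H5-O6 change together. H5-C5 has made 50% of its change in bond order at the transition state, and H5-O6 has made 48% of its change in bond order. C8-S2 has made 57% of its change in bond order. On average the three forming and breaking bonds stand at 51% of their change in bond order.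

That leaves the overall look of the transition state. The blind forecast that the transition state would be central holds: the transition state is central.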